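In the reaction as drawn, `O=c1o[cH:2][cH:4][cH:9][cH:1]1.O=C/[CH:5]=[CH:3]/Cl>>O=C[C@H:5]1[C@H:2]2OC(=O)[C@H:1]([CH:9]=[CH:4]2)[C@@H:3]1Cl`, a ring oxygen stands next to C2, a carbonyl carbon next to C1, a formyl group on C5 and a chlorine atom on C3. The step drawn here, read from left to right, is a Diels-Alder reaction of a 2-pyrone with an alkene. The cyclic ester `O=c1[cH:1][cH:9][cH:4][cH:2]o1` is a six-membered ring whose carbonyl carbon links the ring oxygen to C1. The remaining ring atoms run C2, C4, C9, C1, and the two ends of that chain, C2 and C1, are the reacting atoms on this side. The alkene `O=C/[CH:5]=[CH:3]/Cl` reacts at C3 and C5, and its formyl group and chlorine atom stand trans across the double bond C3-C5. Each of the four reacting carbons carries one hydrogen. The product `O=C[C@@H:5]1[C@@H:3](Cl)[C@H:1]2[CH:9]=[CH:4][C@@H:2]1OC2=O` is a bridged bicyclic lactone. C1-C3 and C2-C5 form. No bond breaks. The two new bonds close a six-membered carbocycle of C1, C9, C4, C2, C5 and C3, with C1 and C2 as bridgeheads spanned by the ester unit. C3-C5 drops to a single bond. C1-C9 and C4-C2 drop to single bonds, and C9-C4 rises to a double bond. The drawing of the product specifies the configuration at C1, C2, C3 and C5. The geometries come from B3LYP-D3(BJ)/def2-SVP and stay the same at both levels; the comparison is of electronic energies in the gas phase; a reaction energy is the difference between the separate, relaxed molecules of the two sides. This step's reaction energy is -12.5 kcal/mol at B3LYP/def2-SVP and -22.3 kcal/mol at B3LYP-D3(BJ)/def2-SVP: the reaction energy shifts by -9.8 kcal/mol. For this class (317 counted steps), the same change of level shifts the reaction energy by -10.4 kcal/mol in the median, by -12.2 kcal/mol to -8.8 kcal/mol in eight of ten; this step is among those counted and lies inside that span. Given a further step of the class, the class's rule gives its reaction energy at B3LYP-D3(BJ)/def2-SVP as the one at B3LYP/def2-SVP less 10.4 kcal/mol, with a margin of 1.8 kcal/mol, as far as that span reaches from the median; the margin tells how well the one level can stand in for the other in this class, not how accurate either is. This step by the rule: -12.5 kcal/mol less 10.4 kcal/mol comes to -22.9 kcal/mol; at B3LYP-D3(BJ)/def2-SVP the calculation gives -22.3 kcal/mol, 0.6 kcal/mol away, inside the margin.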